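`Cl/[CH:7]=[CH:3]\[CH:2]=[CH:5]/[CH:1]=[CH2:6]`

A chlorine atom and one hydrogen sit on C7, at one end of a chain of six carbons, and the other end, C6, is a methylene end with two hydrogens; the reaction as drawn is `Cl/[CH:7]=[CH:3]\[CH:2]=[CH:5]/[CH:1]=[CH2:6]>>Cl[C@@H:7]1[CH2:6][CH:1]=[CH:5][CH:2]=[CH:3]1`. The step drawn here, read from left to right, is a 6 pi electrocyclic ring closure.

What is the molecule that enters? The reactant `[CH2:6]=[CH:1]/[CH:5]=[CH:2]\[CH:3]=[CH:7]/Cl` is an open chlorohexatriene. Its double bonds are C3-C7, C5-C2 and C6-C1, and the single bonds C2-C3 and C1-C5 link them. C1, C2, C3 and C5 each carry one hydrogen and no other group, and chlorine is the one atom beyond carbon and hydrogen.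

How do the double bonds stand as drawn? Across the C3-C7 double bond, the chlorine and C2 are cis. Across the C5-C2 double bond, C3 and C1 are cis.

Which bond is new? C6-C7 forms. C6 and C7 are the two ends of the chain, so a ring closes.

What becomes of the five bonds between those ends? C6-C1 drops to a single bond, C5-C2 drops to a single bond, and C3-C7 drops to a single bond. C1-C5 rises to a double bond, and C2-C3 rises to a double bond.

What is new in the product? The product `Cl[C@H:7]1[CH:3]=[CH:2][CH:5]=[CH:1][CH2:6]1` is a chlorocyclohexadiene with a six-membered carbon ring. C7 now bears the chlorine and one hydrogen on a drawn stereocentre, and C6 is a ring methylene bonded to it.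

On geometries from B3LYP-D3(BJ)/def2-SVP throughout: electronic energies in the gas phase, with barriers from the reactant at its lowest located minimum. At M06-2X/def2-TZVP this step's barrier is 37.4 kcal/mol, at ωB97M-V/def2-TZVP 36.7 kcal/mol: a move by -0.7 kcal/mol. Among the 171 steps of its class computed alike the median move is -0.4 kcal/mol; between -1.0 kcal/mol and +0.2 kcal/mol lie eight of ten: this step lies inside that span. A small median move, -0.4 kcal/mol: what counts on a next step of this class computed alike is the allowance, 0.6 kcal/mol around the barrier at M06-2X/def2-TZVP with the median added: it held in eight of ten or more of these steps. For this step the sum is 37.0 kcal/mol and the barrier at ωB97M-V/def2-TZVP 36.7 kcal/mol: 0.3 kcal/mol apart, within the allowance; taken as it is, the barrier at M06-2X/def2-TZVP misses that at ωB97M-V/def2-TZVP by 0.7 kcal/mol; this step is itself among the 171 steps counted.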